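Student: In `[CH:4]#[N+:9][CH2-:7].c1cc([C:2]#[CH:6])co1>>c1cc([C:2]2=[CH:6][CH2:7][N:9]=[CH:4]2)co1`, which bonds have to be made and broken, and how does the barrier of this step stand between two kinds of calculation?

Tutor: C4-C2 and C7-C6 are the two bonds to be made, and no bond is drawn as breaking outright. As drawn, from left to right, this step is a 1,3-dipolar cycloaddition of a nitrile ylide to an alkyne. The ylide `[CH:4]#[N+:9][CH2-:7]` is a chain of three heavy atoms: C4 carries one hydrogen and is triple-bonded to N9, N9 has a formal positive charge, and C7 carries two hydrogens and a formal negative charge. The alkyne `c1cc([C:2]#[CH:6])co1` has its triple bond between C2 and C6. C6 is the terminal carbon, with one hydrogen, and C2 bears a furan ring, joined through a ring carbon that has no bond to the ring oxygen. C2-C6 drops to a double bond. The product `c1cc([C:2]2=[CH:6][CH2:7][N:9]=[CH:4]2)co1` carries no formal charges and has a new five-membered ring of C2, C6, C7, N9 and C4: N9 is double-bonded to C4, C7 is a methylene carbon between C6 and N9, and C2 bears both the furan ring and the new bond to C4.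

Counted from the separated molecules: electronic energies, gas phase, geometries from B3LYP-D3(BJ)/def2-SVP throughout. This step's barrier reads 12.6 kcal/mol at B3LYP/def2-SVP and 7.4 kcal/mol at B3LYP-D3(BJ)/def2-SVP, a move by -5.2 kcal/mol. Of its class 143 steps are computed alike: for them that move has a median of -6.3 kcal/mol, and eight of ten lie between -9.1 kcal/mol and -5.2 kcal/mol: this step lies at the upper edge of that span. For a next step computed alike expect the barrier at B3LYP-D3(BJ)/def2-SVP within 2.8 kcal/mol of its barrier at B3LYP/def2-SVP plus the class's median: it held in eight of ten or more of these steps. This step's own two misses: 5.2 kcal/mol with nothing added, 1.1 kcal/mol with the median added (6.3 kcal/mol against 7.4 kcal/mol); the second is within the allowance. None of the 143 steps counted is this step.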